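In the reaction as drawn, `CCOC1=[CH:10][C@@H:9]2[N:4]=[N:6][C@@:2]1(C)[N:3]=[N:1]2>>CCOc1[c:2](C)[n:6][n:4][cH:9][cH:10]1.[N:1]#[N:3]`, a methyl group sits on the bridgehead carbon C2, a hydrogen sits on the bridgehead carbon C9, and an ethoxy group sits on the ring carbon next to C2, the carbon double-bonded to C10.

The step drawn here, read from left to right, is a retro-Diels-Alder loss of dinitrogen from the bicyclic adduct of an azine and an alkyne.

The reactant is a bicycle of eight ring atoms in which three two-atom bridges link C2 and C9: the N3-N1 double bond, the N4-N6 double bond, and the carbon-carbon double bond that ends at C10. Any two of these bridges make a six-membered ring. C2-N3 and N1-C9 break, and these are the two single bonds that tie the first bridge to the bridgeheads. N3 and N1 leave as dinitrogen, joined by a triple bond. The two remaining bridges, closed through C2 and C9, make up the new pyridazine ring of the product, where C2 bears the methyl group and C9 its hydrogen. C2-N6, C9-N4 and C9-C10, single as drawn in the reactant, gain double-bond character. N4-N6, an isolated double bond in the reactant, becomes a bond of the new ring.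

Gas phase, electronic energies, barriers from the reactant at its lowest located minimum; the geometries come from B3LYP-D3(BJ)/def2-SVP.

+1.2 kcal/mol: by so much this step's barrier moves from B3LYP-D3(BJ)/def2-SVP, 2.0 kcal/mol, to ωB97M-V/def2-TZVP, 3.2 kcal/mol.

In its class 54 steps are computed alike, median move +0.9 kcal/mol; eight of ten of those steps lie between +0.7 kcal/mol and +1.1 kcal/mol: this step lies over the upper end of that span.

The barrier at ωB97M-V/def2-TZVP of a next step computed alike is estimated by its barrier at B3LYP-D3(BJ)/def2-SVP with the class's median added, give or take 0.2 kcal/mol: in the class itself that held for eight of ten or more of the steps.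

By themselves this step's two barriers differ by 1.2 kcal/mol; counting the median in, the sum is 2.9 kcal/mol, the distance 0.3 kcal/mol: outside the allowance.

The 54 steps counted include this step.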